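`O=C(Nc1ccc(OC(F)(F)F)c(F)c1)[NH:5][CH:4]1[CH2:3][CH2:9][N:10]([C:1](C2CC2)=[O:8])[CH2:2][CH2:7]1`

We begin with what hangs on the ring: a cyclopropyl carbonyl on N10, with O8 on C1, and a urea arm on C4 through N5, which carries H5 and runs out past the urea carbonyl to a fluorinated aryl ring.

`O=C(Nc1ccc(OC(F)(F)F)c(F)c1)[NH:5][CH:4]1[CH2:3][CH2:9][N:10]([C:1](C2CC2)=[O:8])[CH2:2][CH2:7]1`

No bond forms or breaks along the way, and start and end are drawn alike. We trace the moving atoms as C3-C9-N10-C2-C7-C4, and C4 bonds back to C3 to complete the ring. N10 bonds to C9, C2 and C1, while C4 bonds to C3, C7 and N5. The motion is a piperidine ring passing out of its chair. The ring begins as a chair and finishes as a twist-boat. The chair is the one in which N5 on C4 is axial, and whether this chair is the lower of the two was not computed. Both energies and geometries were obtained with the neural network potential OrbMol v2.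

The forecaster started from the ordinary price of forcing a saturated ring out of its chair, paid in eclipsing torsions at the crest. The amide nitrogen N10 looked like a discount, with softer ring torsions than a tetrahedral carbon and no axial hydrogen to eclipse. The start also seemed the less favoured chair, with N5 axial on C4 and gauche contacts that the move towards the twist-boat would partly relieve. The urea arm was expected simply to rotate clear, and H5 seemed unlikely to reach O8, as the amide oxygen pointed outward. The cyclopropyl carbonyl was taken to stay conjugated throughout, and the fluorinated aryl group to stand by as a spectator. Together these reasons placed the barrier a little below that of the all-carbon ring.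

The measure is gas-phase electronic energy, from the starting minimum, unless noted. On the board we write a 5.0 kcal/mol barrier in electronic energy and a free energy barrier of 5.4 kcal/mol at 298 K (low modes after Grimme). The path was traced from one starting conformer. The guess of 9.0 kcal/mol for the barrier in electronic energy turned out 4.0 kcal/mol too high. The end minus the start comes to -0.6 kcal/mol in electronic energy, and the two count as level, and in free energy at 298 K the end lies at 0.4 kcal/mol against the start. The potential mimics ωB97M-V in def2-TZVPD.

Now we turn from energy to shape, and we take N10 first, with its bonds to C1, C2 and C9. The sum of the three bond angles at N10 reads 360° at the top of the barrier, against about 355° in the chair and about 355° in the twist-boat. The departure from flat about N10-C1 measures about 0° at the top of the barrier. Next comes the ring as a whole. In the chair the total pucker of the ring is 0.55 Å, at the top of the barrier 0.61 Å, in the twist-boat 0.79 Å. Last comes the arm, with H5 on N5 at one end of the ring and O8 on C1 at the other: does H5 reach O8? In the chair the distance H5···O8 is 5.3 Å, at the top of the barrier 3.7 Å, in the twist-boat 2.1 Å. The guess that H5 would not reach O8 did not hold in the twist-boat. Other ways out of this chair, and the other chair, were not computed.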